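The reaction `C[C:8](=[O:1])/[CH:6]=[C:7](/F)[CH3:3]>>C/[C:8]([OH:1])=[CH:6]/[C:7](F)=[CH2:3]` starts from an enone whose carbonyl carbon C8 bears a methyl group and the oxygen O1, and whose alkene joins C6, which bears one hydrogen, to C7, which bears a fluorine and the methyl carbon C3. The step drawn here, read from left to right, is a [1,5] sigmatropic shift of hydrogen from a methyl group, cis to the carbonyl group, to the oxygen of an enone or enal, giving a dienol. H3 is one of the three hydrogens on C3, and O1 bears no hydrogen in the reactant. The H3-C3 bond breaks and the H3-O1 bond forms. Along the chain between these two atoms, C8-O1 drops to a single bond, C6-C8 rises to a double bond, C7-C6 drops to a single bond and C3-C7 rises to a double bond. In the product, O1 is a hydroxyl oxygen bearing the former H3, and C3 is a methylene end. Both barriers count from the reactant at its lowest located minimum, at B3LYP-D3(BJ)/def2-SVP in the gas phase, with geometries and harmonic frequencies of that level; in this class one molecule passes through the saddle point. At absolute zero the vibrations still hold energy, the zero-point energy; its change up to the saddle point corrects the electronic barrier. The correction of -2.7 kcal/mol carries this step's electronic barrier, 27.4 kcal/mol, to the barrier with zero-point energy, 24.7 kcal/mol. Four in five of 225 counted steps of the class show a correction from -2.8 kcal/mol to -2.5 kcal/mol, median -2.6 kcal/mol; this step's correction lies inside that range. On a further step of the class take 2.6 kcal/mol off the electronic barrier and keep a margin of 0.2 kcal/mol: that held in at least four of five counted steps. For this step the median correction gives 24.8 kcal/mol, the computed barrier 24.7 kcal/mol: a gap of 0.1 kcal/mol, inside the margin.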